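I begin where the forecaster began. It had the structures, the bonds that change, the level, the medium and the question. It had no number of the calculation.

I look at the same drawing: `C1CC[NH+:5]([C@@]([O-:4])([C@H]2N=C3C([C@H]2O)=CC(=O)C(O)=C3)OC)C1.[c:3]1(=[O:1])[nH:8]cccc1>>C1C2=N[C@@H]([C@H](O)C2=CC(C=1O)=O)[C@]([OH:4])([N:5]1CCCC1)OC.c1cc[c:3]([OH:1])[n:8]c1`. What happens here is a proton relay via 2-pyridone that turns a zwitterionic tetrahedral adduct into the neutral form.

I read the substrate. O4 bears a negative formal charge. N5 bears a positive one and carries H5. Both sit on one carbon, and N5 lies in a five-membered ring. Now the pyridone. It has a six-membered ring, with H8 on N8 and the carbonyl oxygen O1 on C3. Two bonds form: O4-H8 and H5-O1. Two break: N5-H5 and N8-H8. In the drawn product O1-C3 drops to a single bond.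

Now the barrier, as the forecaster saw it. The forecaster pictured the pyridone bridging O4 and N5. It expected the heavy atoms to shift little. It concluded that the barrier should be very low. Zero-point loss in the two stretching modes should compress it further, and the free-energy correction should do the same.

Now the two lengths, again as the forecaster saw them. The forecaster reasoned that the alkoxide was the strongest base present. It thought the proton H8 fairly acidic. It reasoned that H8 should be the more advanced proton. The forecaster judged O1 a poor base toward the ammonium until the ring had begun to lose H8. It reasoned that the two neighbouring oxygens would weaken the ammonium and loosen H5. So N8-H8 should be clearly stretched at the transition state. N5-H5 should be less advanced, lengthened from its normal value by its contact with O1.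

I turn to the calculation. Behind the coordinates and energies stands a neural network potential, OrbMol v2. The measure is gas-phase free energy (298 K and 1 atm, Grimme's treatment of low modes), from the starting minimum, except where stated; in that minimum the molecules lie together as a single complex.

The height of the step comes first. The calculation arrives at a 3.8 kcal/mol barrier. The blind guess of 2.5 kcal/mol for the barrier lay 1.3 kcal/mol too low. The step as a whole carries a reaction energy of 2.0 kcal/mol, between the two end minima, the products staying together as one complex. The barrier rests on one starting conformer.

Next I go to the bonds at the transition state. Wiberg bond orders stem from GFN2-xTB. I take the two forming bonds. H5-O1 at the saddle, 1.39 Å, is longer than O4-H8, 1.09 Å. The same picture gives a bond order of 0.61 for O4-H8 at the transition state and a bond order of 0.27 for H5-O1. The product has an O4-H8 length of 1.00 Å at the end of the path and H5-O1 measuring 1.01 Å at the product end. At the pyridone oxygen, the saddle point has a bond order of 1.35 for O1-C3 in the transition state.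

Now N5-H5. The saddle point carries a bond order of 0.62 for N5-H5. The reactant has an N5-H5 length of 1.05 Å at the reactant end of the path, and the saddle point has an N5-H5 length of 1.14 Å at the saddle point. The guess of 1.17 Å for N5-H5 lay 0.03 Å too long.

I finish with N8-H8. Its picture at the transition state holds a bond order of 0.26 for N8-H8. The reactant has N8-H8 of length 1.05 Å in the path's first minimum, and the saddle point has N8-H8 measuring 1.46 Å in the transition state. The guess of 1.30 Å for N8-H8 proved 0.16 Å too short. The potential approximates ωB97M-V/def2-TZVPD. The energy of the saddle point was lowered by three tenths of a kcal/mol, a correction fitted to DFT on similar steps.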